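`Clc1ccc(/[CH:3]=[S+:9]/[O-:8])cc1.c1coc([C:4]#[CH:6])c1`

How does the barrier of this ring closure change when the 4-chlorophenyl group on C3 is swapped for an isopropyl group?

Let us start patiently with the drawing. The 4-chlorophenyl member is `Clc1ccc(/[CH:3]=[S+:9]/[O-:8])cc1.c1coc([C:4]#[CH:6])c1>>Clc1ccc([C@@H:3]2[S:9][O:8][CH:6]=[C:4]2c2ccco2)cc1`. The isopropyl member starts from `CC(C)/[CH:3]=[S+:9]/[O-:8]` and meets the same alkyne, `[CH:6]#[C:4]c1ccco1`. In both, the varied group sits directly on C3, an atom that gains a bond, and the furyl ring sits on C4, the atom at the other end of that bond. C6 is the terminal alkyne carbon. Two bonds form, C3-C4 and O8-C6, while C3-S9 drops to a single bond and C4-C6 drops from a triple to a double bond. The product is a five-membered ring of C3, S9, O8, C6 and C4.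

What might one foresee from these structures alone? The forecaster reasoned that the aryl ring would be conjugated with the carbon-sulfur double bond of its reactant. It expected this conjugation to be paid back as C3 moved toward a tetrahedral centre. The forecaster pictured the aryl ring and the furyl ring pressed together at the forming bond, and it expected a penalty from that. The forecaster reasoned that the isopropyl member would have no conjugation to lose and would need less reorganisation to reach the transition state. The forecaster concluded that the isopropyl member would have the lower barrier, and it guessed a definite size for the gap.

Unless something else is named, an energy here is an electronic energy at ωB97M-V/def2-TZVP on geometries from B3LYP-D3(BJ)/def2-SVP in the gas phase, and a barrier is counted from the separated molecules. On the order of the two members, the blind forecast that the isopropyl member would have the lower barrier does not hold: the barrier in electronic energy above the separated molecules at ωB97M-V/def2-TZVP//B3LYP-D3(BJ)/def2-SVP in the gas phase for the isopropyl member, 21.6 kcal/mol, is higher than that for the 4-chlorophenyl member, 18.6 kcal/mol. As for the size of the gap, the blind forecast of 1.5 kcal/mol for the gap by which the isopropyl member would lie below the other, both barriers taken in electronic energy above the separated molecules at ωB97M-V/def2-TZVP//B3LYP-D3(BJ)/def2-SVP in the gas phase, came out 4.5 kcal/mol too large. Side by side, the barrier in electronic energy above the separated molecules at ωB97M-V/def2-TZVP//B3LYP-D3(BJ)/def2-SVP in the gas phase of the 4-chlorophenyl member lies 3.0 kcal/mol below that of the isopropyl member.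

Now take each transition state, beginning at the changed atom with C3-C4, then O8-C6. Charges are IAO charges and bond orders are Wiberg bond orders in the IAO basis, at B3LYP-D3(BJ)/def2-SVP. The 4-chlorophenyl member shows lengths of 2.41 Å for C3-C4 and 1.95 Å for O8-C6 at the transition state of the 4-chlorophenyl member. The isopropyl member shows lengths of 2.41 Å for C3-C4 and 1.98 Å for O8-C6 at the transition state of the isopropyl member. The two members are about the same in the C3-C4 distance, the charge on C3, the charge on O8 and the charge on C6, all at the transition state. The transition state is early in both members.

One reacting atom remains, the carbon that bears the furyl ring. Here the charge on C4 at the transition state of the isopropyl member, -0.13 e, is more negative than that at the transition state of the 4-chlorophenyl member, -0.10 e.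

Both members end in the five-membered ring, and the reaction energy in electronic energy between the separate, relaxed molecules of the two sides at ωB97M-V/def2-TZVP//B3LYP-D3(BJ)/def2-SVP in the gas phase for the isopropyl member, -55.4 kcal/mol, and that for the 4-chlorophenyl member, -55.0 kcal/mol, are about the same.

Finally, the two barriers stand once more side by side: the barrier in electronic energy above the separated molecules at B3LYP-D3(BJ)/def2-SVP in the gas phase for the isopropyl member, 10.1 kcal/mol, is higher than that for the 4-chlorophenyl member, 7.8 kcal/mol.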